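Here is the step as drawn: `[Pd:3]<-1(<-[CH2:4]=[CH:6]1C(=O)OC)([Br:2])([c:5]1ccccc1CS(=O)(c1cc2c(cc1)cc(Br)cc2)=O)<-[P:1](C(C)C)(C(C)C)C(C)C>>[Pd:3]<-1<-2(<-[P:1](C(C)C)(C(C)C)C(C)C)([Br:2])[C@H:6]([CH2:4][c:5]32c(ccc[cH]31)CS(c1cc2c(cc(cc2)Br)cc1)(=O)=O)C(=O)OC`. Begin at the bromine on the naphthalene, cross to the sulfonyl group on its other ring, step through the methylene to the benzene ring, and arrive at C5, the ring carbon bonded to Pd3. The methyl acrylate unit sits on Pd3 side-on through C4 and C6, with the ester on C6. In the starting complex Pd3 bears triisopropylphosphine and bromide. The drawing shows an insertion of an alkene into a bond between palladium and an aryl carbon. In the drawing C5-C4 forms while Pd3-C4 breaks and Pd3-C5 loosens. Behind both geometries and energies stands a neural network potential, OrbMol v2. At the start C5 stands across Pd3 from Br2, at the end C6 from P1, and no rearranged form was examined. The alkene starts in the plane of the other ligands, so no turn from an upright form is in the barrier.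

The forecaster was given the drawing, the kind of step, the method and a note on the starting form, but no number. The forecaster found the alkene already beside C5, ready for insertion after a gentle in-plane rotation at the metal. It judged bromide across from C5 a weak partner, leaving the palladium-aryl bond short and strong, and reasoned that the phosphine across from the alkene loosened its hold and made it easier to slip toward C5. With the ester draining the alkene of electrons, the aryl group was pictured as a migrating nucleophile that attacked the unsubstituted end C4 and left the metal on C6, the favoured sense of addition, which also kept the bulky phosphine away from the new carbon-carbon bond. The ortho sulfonylmethyl arm was thought to stand the aryl ring roughly perpendicular to the coordination plane, helping the migration, with relief of crowding paying back some of the distortion cost. A neutral complex was less electrophilic than a cationic one, and on that ground the forecaster settled on a moderate barrier. It reasoned that a carbon-carbon sigma bond replacing the alkene pi bond was strongly downhill, though the open site at the end, filled only by a weak side-on contact with the arene through C5, took back part of the gain. The saddle point was placed early to central, with the metal keeping hold of the migrating carbon and its bond to C5 only modestly stretched.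

Turn now to what the calculation found, bond by bond, starting with the new carbon-carbon link. C5-C4 runs from 2.71 Å at the start to 1.95 Å at the saddle point and to 1.52 Å at the end. For C5-C4 at the transition state the forecast stood at 2.05 Å, 0.10 Å too long. At the start Pd3-C5 is 2.02 Å, at the transition state 2.13 Å. For Pd3-C5 in the transition state the forecast came to 2.10 Å, 0.03 Å too short. At the start Pd3-C4 is 2.41 Å, at the saddle point 2.35 Å, at the end 2.71 Å. C6-C4 is 1.35 Å at the start, 1.42 Å in the transition state and 1.52 Å at the end. At the transition state Pd3-C6 is 2.12 Å, at the end 2.07 Å. The ring that moved stays on Pd3 at the end, side-on through C5 and its neighbour. Pd3-P1 runs from 2.30 Å through 2.35 Å at the saddle to 2.42 Å. OrbMol v2 imitates ωB97M-V/def2-TZVPD; a small network trained at that level on like steps corrected its electronic energies. Pd3-Br2 moves from 2.54 Å at the start to 2.48 Å in the transition state and to 2.44 Å at the end. Gas-phase electronic energy is meant, counted from the first minimum. The step climbs over a barrier that comes to 12.1 kcal/mol. One starting conformer underlies the barrier. The guess for the barrier, 15.0 kcal/mol, ended up 2.9 kcal/mol too high. The step ends 6.2 kcal/mol below its start, leaving an activation barrier of 18.3 kcal/mol for the way back. For end minus start the guess stood at -12.0 kcal/mol, 5.8 kcal/mol too low.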